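Which bonds have to be made and broken in `O=[C:7]=[CH2:2].CO[C:1](OC)=[CH2:5]>>CO[C:1]1(OC)[C:7](=O)[CH2:2][CH2:5]1`, and what does each molecule bring to them?

As drawn, from left to right, this step is a [2+2] cycloaddition of a ketene with an alkene to a cyclobutanone.

Two bonds form, C2-C5 and C7-C1. C2-C7 drops to a single bond, and C1-C5 drops to a single bond. On the left stands the ketene `[CH2:2]=[C:7]=O`, in which C2 is the methylene end and C7 is the carbon that bears the doubly bonded oxygen. Beside it stands the alkene `[CH2:5]=[C:1](OC)OC`, in which C5 is the methylene end and C1 carries two methoxy groups. The new bonds pair the ends as drawn: methylene carbon with methylene carbon in C2-C5, and the carbonyl carbon with the methoxy-bearing carbon in C7-C1. The product `CO[C:1]1(OC)[CH2:5][CH2:2][C:7]1=O` is a single molecule with a four-membered carbon ring. Its ring atoms run in the sequence C1, C7, C2, C5. C1 has four single bonds on the product side.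

A single level serves throughout, B3LYP-D3(BJ)/def2-SVP in the gas phase, for geometries and harmonic frequencies too; each reaction energy is the difference between the separate, relaxed molecules of the two sides: what the product side has, less what the reactant side has; the class is one in which two molecules become one. A correction of +4.3 kcal/mol leads from this step's reaction energy of -21.4 kcal/mol in electronic energy to -17.1 kcal/mol with zero-point energy. Zero-point energy is what vibrations hold even at absolute zero; one molecule made from two has more vibrations than the two had together. Over all 22,029 computed steps in which two molecules become one, whatever their class, none larger than 28 non-hydrogen atoms, the middle one of the corrections is +4.5 kcal/mol; four in five stay between +3.4 kcal/mol and +5.6 kcal/mol; a step of an unknown class can go by this: add 4.5 kcal/mol to its electronic reaction energy, give or take 1.1 kcal/mol. That count is mostly of cycloadditions, though, and a whole class of any kind can lie outside its margin. The 85 steps counted for this class have their median correction at +4.1 kcal/mol, and four in five of the corrections lie between +3.5 kcal/mol and +5.0 kcal/mol; this step's own correction lies inside that range. To estimate the reaction energy with zero-point energy of a further step of this class, add 4.1 kcal/mol to its electronic reaction energy and allow 0.9 kcal/mol, that range's farthest reach from its median; what the margin covers is the correction's spread, not the error of a reaction energy. On this step the coarser rule gives -16.9 kcal/mol against -17.1 kcal/mol computed: 0.2 kcal/mol apart, inside the coarser rule's margin of 1.1 kcal/mol. The class's rule on this step: -21.4 kcal/mol plus 4.1 kcal/mol gives -17.3 kcal/mol, 0.2 kcal/mol from the computed -17.1 kcal/mol, inside the class's margin of 0.9 kcal/mol; of the two rules neither lands nearer.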